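The acetyl member reacts as `CC(=O)/[CH:8]=[CH:6]/[CH2:5][N:9]=[N+:4]=[N-:7]>>CC(=O)[C@@H:8]([CH:6]=[CH2:5])[N:7]=[N+:4]=[N-:9]` and the tert-butyl member as `CC(C)(C)/[CH:8]=[CH:6]/[CH2:5][N:9]=[N+:4]=[N-:7]>>CC(C)(C)[C@@H:8]([CH:6]=[CH2:5])[N:7]=[N+:4]=[N-:9]`: what does exchanging this one group on C8 do to the barrier and to the transition state?

The bond N7-C8 must form and the bond N9-C5 must break. C5-C6 rises to a double bond and C6-C8 drops to a single bond. N9, N4 and N7 stay linked to one another throughout, and the nitrogen chain ends up on C8 through N7, the atom that is its free end in the reactant. C5 starts as a methylene carbon bearing N9 and finishes as the methylene end of a terminal double bond.

The members differ only in the group on C8. In the acetyl member C8 carries a carbon double-bonded to oxygen and bearing a methyl group; in the tert-butyl member it carries a carbon bearing three methyl groups. The varied group therefore sits directly on an atom that gains a bond, while C5, the atom that loses one, lies two bonds away through C6.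

Three things are open. What happens to the barrier? How do N7-C8 and N9-C5 each respond at the transition state? Where does the step end?

What follows is electronic energy at ωB97M-V/def2-TZVP on geometries from B3LYP-D3(BJ)/def2-SVP in the gas phase wherever nothing else is named, with each barrier counted from the reactant at its lowest located minimum. For the pair, from the tert-butyl member to the acetyl member the barrier in electronic energy above the reactant at its lowest located minimum at ωB97M-V/def2-TZVP//B3LYP-D3(BJ)/def2-SVP in the gas phase goes up by 2.2 kcal/mol, from 26.3 kcal/mol to 28.5 kcal/mol.

The transition states are compared next through their bonds, and by bond order is meant the Wiberg bond order in the IAO basis, at B3LYP-D3(BJ)/def2-SVP. N7-C8 is the bond at the carbon carrying the varied group, and N9-C5 is the bond at the other end of the chain. How far has each come in the two members? The two members are about the same in the mean share of their change in bond order that the two forming and breaking bonds have made, the share of its change in bond order that N7-C8 has made, the share of its change in bond order that N9-C5 has made and the synchronicity, all at the transition state.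

Which of the two bonds is in front within each saddle point? At the transition state of the acetyl member, N9-C5 is further along than N7-C8, and N9-C5 is further along than N7-C8 at the transition state of the tert-butyl member. Where on the path do the saddle points stand? The transition state is central in both members.

Where does the step end? The reaction energy in electronic energy between the separate, relaxed molecules of the two sides at ωB97M-V/def2-TZVP//B3LYP-D3(BJ)/def2-SVP in the gas phase for the tert-butyl member, -0.3 kcal/mol, is lower than that for the acetyl member, 2.8 kcal/mol.

How far does the effect on the barrier hang on the method? The barrier in electronic energy above the reactant at its lowest located minimum at B3LYP-D3(BJ)/def2-SVP in the gas phase for the tert-butyl member, 23.5 kcal/mol, is lower than that for the acetyl member, 26.0 kcal/mol.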